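Look at what the forecaster had on its desk: the two structures, the bonds that change, the level and the medium. It saw no number of the calculation, and for the next few lines neither do you.

Here is the step: `O=C(C)OCc1[c:4]([O-:6])coc(c1)=O.Fc1ccc([CH2:3][Br:7])cc1>>Fc1ccc(cc1)[CH2:3][O:6][c:4]1coc(=O)cc1COC(=O)C.[Br-:7]`. The drawing shows a halide displacement at carbon by an aryloxide.

What can you read off the drawing? The substrate is an anion. O6 carries the negative charge and is bonded to C4 of a six-membered ring, whose members are five carbons and one oxygen. That ring also bears a carbonyl oxygen, and an acetoxymethyl group on the carbon next to C4. In the fluorobenzyl bromide, C3 is a methylene carbon bonded to Br7 and to a benzene ring with fluorine in the para position. Two bonds are at stake: O6-C3 forms and C3-Br7 breaks, and bromide leaves as an anion.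

What would someone expect from these drawings alone? The forecaster reasoned, mistakenly, that the charge on O6 would spread into the ring toward the lactone carbonyl; resonance carries it instead to the CH between C4 and the ring oxygen. It thought the ring oxygen and the acetoxymethyl group would weaken the nucleophile further. It expected a barrier above that of a simple alkoxide for that reason. The forecaster argued that the benzylic position would lower that barrier, since the benzene ring could stabilize the carbon at the saddle point. The forecaster pictured a benzylic transition state with both changing bonds on the long side. It expected the breaking C3-Br7 bond to be stretched and the forming O6-C3 bond to stay longer than in the product. It guessed one figure for the barrier and one for each of the two distances.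

Now for the calculation. For everything that comes now, barriers start from the two partners' complex, in gas-phase electronic energy, where nothing else is named. Energies and coordinates come from a neural network potential named OrbMol v2.

How high, then, is the climb? The computation yields a barrier that comes to 10.6 kcal/mol. The blind guess of 13.0 kcal/mol for the barrier was 2.4 kcal/mol too high. One initial conformer stands behind the barrier.

Turn to the shape of the saddle point. Look at the three atoms O6, C3 and Br7: the computed structure shows an angle O6-C3-Br7 of 167° at the saddle. How far have the bonds changed there? Here bond orders (Wiberg) and charges were taken from GFN2-xTB. You find O6-C3 with a bond order of 0.27 in the transition state and C3-Br7 with a bond order of 0.52, and beside them C4-O6 with a bond order of 1.28. And the two partners as whole molecules? The substrate has given up charge at the transition state, and the fluorobenzyl bromide has taken up charge at the transition state.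

Now the lengths, bond by bond. Take the bond to bromine: the computation shows C3-Br7 measuring 1.99 Å at the path's reactant end and a C3-Br7 distance of 2.41 Å in the transition structure. The forecast of 2.35 Å for C3-Br7 came out 0.06 Å too short. On the oxygen side, the product shows an O6-C3 length of 1.46 Å at the path's end, and the saddle point shows O6-C3 at 2.08 Å at the saddle. The forecast of 2.00 Å for O6-C3 ended up 0.08 Å too short. The potential aims to copy ωB97M-V with def2-TZVPD.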